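Of the bonds to be made and broken in `CN(C)[C@@H]1[C@@H](C#N)[C@:4]2(C)[N:5]=[N:1][C@H:8]1[N:3]=[N:7]2>>CN(C)[C@@H]1[C@@H](C#N)[C:4](C)=[N:5][N:1]=[CH:8]1.[N:3]#[N:7]`, none is made between atoms that start apart, and two break: C4-N7 and N3-C8. The starting material is one neutral molecule with a six-membered ring of four nitrogens and two carbons. Going round that ring, C4 is joined to N5, N5 to N1 by a double bond, N1 to C8, C8 to N3, N3 to N7 by a double bond, and N7 back to C4. A chain of two further carbons links C4 and C8 across the ring. C4 carries a methyl group, and its neighbour in the chain carries a cyano group. C8 carries a hydrogen, and its neighbour in the chain carries a dimethylamino group. N3 and N7 leave as a free molecule of dinitrogen, and N7-N3 becomes a triple bond. The organic product has a six-membered ring of two adjacent nitrogens and four carbons. In it, C4-N5 rises to a double bond, C8-N1 rises to a double bond, and N1-N5 drops to a single bond. C4 now bears its methyl group and C8 its hydrogen, each with one chain carbon beside its new double bond. This reaction's class has a card (the numbers of one class's reactions, counted together), which rests on 30 reactions of our own computing; each is, as drawn, a retro-Diels-Alder loss of dinitrogen from the bridged adduct of an azine and an alkene or allene; all of them start from the adduct of 3-methyl-1,2,4,5-tetrazine and an (E)-1,2-disubstituted alkene. All energies here are electronic, at ωB97M-V/def2-TZVP//B3LYP-D3(BJ)/def2-SVP in the gas phase, and a barrier is measured from the minimum at the reactant end of the path. With 12.0 kcal/mol as their median, eight of ten of the card's barriers fall between 11.4 kcal/mol and 13.0 kcal/mol. Tried on its own members, each left out in turn, the median of the others misses the calculated barrier by 0.6 kcal/mol on the mean; 100% of these estimates lie within two kcal/mol. The other members' median gives this reaction 12.1 kcal/mol. 11.7 kcal/mol is the barrier from this reaction's own calculation. This barrier lies inside the span in which eight of ten of the card's barriers lie. The estimate missed by 0.4 kcal/mol, too high; that is smaller than the card's mean error of 0.6 kcal/mol. The card tells the two breaking bonds by their length: in each of its reactions the shorter one and the longer one; at the saddle point, for the shorter breaking bond (N3-C8 here) the card's middle eight tenths run from 1.77 Å to 1.81 Å, the card's estimate is 1.79 Å, the calculated length 1.77 Å; for the longer breaking bond (C4-N7 here) the card's middle eight tenths run from 1.81 Å to 1.85 Å, the card's estimate is 1.83 Å, the calculated length 1.86 Å.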